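Student: When diazomethane meets this alkene, what happens along the path, and where does the top of the climb lie?

Tutor: Let us start at the reactant end, with the two molecules still as drawn. One is `[CH2:1]=[N+:9]=[N-:7]`, a chain of three atoms: the methylene carbon C1, the middle nitrogen N9 with a formal positive charge, and the end nitrogen N7 with a formal negative charge. The other is `CC[C:6](C)=[CH2:3]`, an alkene whose double bond joins C6 and C3. C6 bears a methyl and an ethyl group; C3 is a plain methylene end.

Now look at the product, `CC[C@@:6]1(C)[CH2:1][N:9]=[N:7][CH2:3]1`. It is a ring of five atoms, C6, C1, N9, N7 and C3. Two bonds are new. C1-C6 forms, joining the carbon end of the three-atom chain to the substituted alkene carbon. N7-C3 forms, joining the nitrogen end to the methylene end of the alkene. Inside the old skeletons, C1-N9 drops to a single bond, and C6-C3 drops to a single bond as well. The two nitrogens are drawn with a double bond between them on both sides of the arrow, and I leave that bond alone.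

That reading of the structures leaves several things open. Does the ring close in a single pass, or is there a stop on the way? Where on the path does the transition state lie? How far have the two new bonds come there, each against the other? And how high is the climb?

Two conventions are needed for the answers. On the bonds, by bond order is meant the Wiberg bond order in the IAO basis, by charge the IAO charge. On the energies, what follows is electronic energy at B3LYP-D3(BJ)/def2-SVP in the gas phase wherever nothing else is named, with each barrier counted from the complex of the two partners.

Take the shape of the path to begin with: in the calculation, the path runs in one stage. The reacting atoms form a ring of five atoms at the transition state, the same five that make up the ring of the product.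

Next, go to the top and look at the two gaps that have to close, one at each end of the three-atom chain. There, 39% into the stretch of the path in which the bonds change, the electronic energy at B3LYP-D3(BJ)/def2-SVP in the gas phase stands at 20.2 kcal/mol above the complex of the two partners; C1-C6 is 2.23 Å long (bond order 0.35), N7-C3 is 2.29 Å long (0.31). This is the saddle point itself, for the transition state lies at 39% of the stretch of the path in which the bonds change. As to its character, judged by how far the bond changes have come, the transition state is early. On the question of one new bond against the other, at the transition state, C1-C6 and N7-C3 are about equally far along.

The height of the climb then comes out as a barrier in electronic energy above the complex of the two partners at B3LYP-D3(BJ)/def2-SVP in the gas phase that comes to 20.2 kcal/mol. A second treatment of the energy on the same geometries gives a barrier in electronic energy above the complex of the two partners at ωB97M-V/def2-TZVP//B3LYP-D3(BJ)/def2-SVP in the gas phase that comes to 22.9 kcal/mol.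

What remains is the product side. Keep your eye on the same two distances and on where the energy stands relative to the starting complex. Close to the end of the stretch, 95% into the stretch of the path in which the bonds change, the electronic energy at B3LYP-D3(BJ)/def2-SVP in the gas phase stands at 16.9 kcal/mol below the complex of the two partners; C1-C6 is 1.62 Å long (bond order 0.94), N7-C3 is 1.70 Å long (0.89).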